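In `[BH3-:7][NH3+:8].CC(C)O[C@H](C)[CH:3]=[O:1]>>[BH2:7][NH2:8].CC(C)O[C@H](C)[CH2:3][OH:1]`, H8-O1 and H7-C3 have to form, and H8-N8 and B7-H7 have to break. The step drawn here, read from left to right, is a transfer of two hydrogens from an amine borane to a carbonyl group.

The amine borane `[BH3-:7][NH3+:8]` is a two-atom core, B7 joined to N8, and every other atom on it is a hydrogen: three on boron and three on nitrogen. It is drawn with a formal negative charge on B7 and a formal positive charge on N8. H7 is one of the three hydrogens on B7, and H8 is one of the three on N8. Its partner `CC(C)O[C@H](C)[CH:3]=[O:1]` is an aldehyde. C3 bears one hydrogen, the doubly bonded O1 and one carbon neighbour, and O1 bears nothing but C3. The carbon neighbour of C3 carries no label, because none of its bonds changes, and it is the one stereocentre of the molecule. It bears a hydrogen, a methyl group and an isopropoxy group, which is attached through its ether oxygen. The carbonyl carbon C3 therefore has an oxygen-bearing carbon right next to it.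

Now the drawn changes, atom by atom. H7 moves from boron to carbon: B7-H7 breaks and the new bond H7-C3 forms. H8 moves from nitrogen to oxygen: H8-N8 breaks and the new bond H8-O1 forms. Both hydrogens change partners in the same step. C3-O1 drops to a single bond. C3 then bears two hydrogens and O1 bears one, so the aldehyde has become the primary alcohol `CC(C)O[C@H](C)[CH2:3][OH:1]`. The other product, `[BH2:7][NH2:8]`, has two hydrogens on B7 and two on N8, and it is drawn with no formal charges. B7-N8 is drawn as a single line on both sides of the arrow. The methyl group and the isopropoxy group stay on the carbon next to C3, and that carbon carries the same stereo mark on both sides of the arrow.

How far a bond has come means the share that it has made of its change in Wiberg bond order between the path's two ends; energies are electronic, at B3LYP-D3(BJ)/def2-SVP, in the gas phase, counted from the complex of the two partners. The step has a barrier of 9.7 kcal/mol and a reaction energy of -16.4 kcal/mol. The saddle point has H8-O1 at 1.37 Å (bond order 0.29), H7-C3 at 1.42 Å (bond order 0.39), H8-N8 at 1.15 Å (bond order 0.61) and B7-H7 at 1.35 Å (bond order 0.55). The 235 steps of its class, computed alike, have a median of 38% for how far the four forming and breaking bonds have come at the saddle point, and eight of ten lie between 34% and 40%; here it is 36% on the mean: this step lies inside that span. Halved at the median of their reaction energies, -17.5 kcal/mol, these steps show a median of 36% at the saddle points of the more downhill half and of 39% in the other half: in this class the bonds have come less far at the saddle points of the more downhill steps; this step is of the less downhill half. Its class beside two others computed alike, in the order of their median reaction energies; each gives that median and the median of how far the bonds have come at the saddle points: a ring closure of an N-imidoyl nitrile imine to a 4H-1,2,4-triazole, 39 steps: -50.8 kcal/mol, 11%; this step's class, 235 steps: -17.5 kcal/mol, 38%; a [1,5]-sigmatropic shift of an acyl group around a cyclopentadiene ring, 184 steps: -2.7 kcal/mol, 49%. On a next step of this step's class allow for 4 points to either side of the class's median: eight of ten or more of its steps lie within that; less far the more downhill that next step is.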